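`O=[C:5]1[CH2:3][C:1](Cl)=[C:4](c2ccccc2)[CH2:8][O:9]1>>O=[C:5]=[O:9].Cl[C:1](=[CH2:3])[C:4](c1ccccc1)=[CH2:8]`

`O=[C:5]1[CH2:3][C:1](C(F)(F)F)=[C:4](c2ccccc2)[CH2:8][O:9]1>>O=[C:5]=[O:9].FC(F)(F)[C:1](=[CH2:3])[C:4](c1ccccc1)=[CH2:8]`

Each of the two reactions drawn here, read from left to right, is a retro-hetero-Diels-Alder loss of carbon dioxide from a 3,6-dihydro-2-pyranone to a diene.

The single change between the two structures is the group on C1: a chlorine atom in the chloro member, a trifluoromethyl group in the trifluoromethyl member. Everything else in the two drawings is identical. Each reactant is a six-membered ring holding one oxygen atom, a cyclic ester. Going round the ring from the carbonyl carbon C5, one meets the methylene carbon C3, then C1 with the varied group, then C4 with a phenyl group, then the methylene carbon C8, then the ring oxygen O9, which is bonded back to C5. The ring's one carbon-carbon double bond joins C1 and C4.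

In both members, two bonds break: C3-C5 and C8-O9. The drawing shows no new bond between atoms that were apart. C3-C1 rises to a double bond, and so does C4-C8. O9-C5 also rises to a double bond. C1-C4 drops to a single bond.

The varied group stands on C1. This carbon keeps all its neighbours, and it is bonded directly to C3, which loses its bond to C5. Each reaction gives two products. One is carbon dioxide, built from C5, O9 and the carbonyl oxygen. The other is an open-chain diene with the carbon chain C3, C1, C4, C8, a methylene group at each end, and the varied group still on C1.

The geometries come from B3LYP-D3(BJ)/def2-SVP for both levels; the zero of both barriers is the reactant at its lowest located minimum; no lower barrier is named where the two lie within 1.0 kcal/mol; the numbers compared are electronic energies in the gas phase. The chloro member's barrier stands at 41.4 kcal/mol and the trifluoromethyl member's at 45.2 kcal/mol at B3LYP/def2-SVP: the two lie 3.8 kcal/mol apart, and the chloro member has the lower barrier. The barriers at B3LYP-D3(BJ)/def2-SVP are 40.3 kcal/mol for the chloro member and 44.1 kcal/mol for the trifluoromethyl member; between the two lies a gap of 3.8 kcal/mol, the chloro member being the lower. From B3LYP/def2-SVP to B3LYP-D3(BJ)/def2-SVP the chloro member's barrier moves by -1.1 kcal/mol and the trifluoromethyl member's by -1.1 kcal/mol; the gap, the trifluoromethyl member's barrier less the chloro member's, stays at +3.8 kcal/mol: unchanged to the tenth. Among 387 counted pairs that 306 reactions of the class form, by size, the median move is 0.9 kcal/mol for a barrier and 0.4 kcal/mol for a gap, and eight gaps of ten move by 1.0 kcal/mol or less; where the gap is called at B3LYP/def2-SVP, in 253 pairs, the order holds at B3LYP-D3(BJ)/def2-SVP in 236, turns in none and is too close to call in 17; the count takes in this pair too. For a further pair of this class, what the gap is at B3LYP/def2-SVP serves as the estimate at B3LYP-D3(BJ)/def2-SVP, and eight of ten stay within 1.0 kcal/mol of that; the barriers themselves move at least twice as far: 0.9 kcal/mol in the median against 0.4 kcal/mol; what is counted is what the change of level does to a pair's gap, not the error of either level. This pair's gap moves by 0.0 kcal/mol, within the allowance of 1.0 kcal/mol; and the order stands: the lower barrier is the chloro member's at B3LYP/def2-SVP and at B3LYP-D3(BJ)/def2-SVP.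

How often such an estimate holds was counted on some computed cases of the class; for further cases it may hold less often.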